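Notes to self on this step: `O=[N+]([O-])/[CH:8]=[CH:3]/[CH:5]=[CH2:2].c1cncc(C[CH:6]=[O:9])c1>>O=[N+]([O-])[C@@H:8]1[CH:3]=[CH:5][CH2:2][C@H:6](Cc2cccnc2)[O:9]1`.

The forecaster's first thought on seeing this: the nitro group on C8 should pull electron density out of the diene. As drawn, from left to right, this step is a hetero-Diels-Alder reaction of a diene with a heterodienophile. Partner A is `[CH2:2]=[CH:5]/[CH:3]=[CH:8]/[N+](=O)[O-]`, which bears C2, C3, C5 and C8, and partner B is `[O:9]=[CH:6]Cc1cccnc1`, which bears C6 and O9. Reading the drawing, C8 carries the nitro group, C2 is the methylene end of partner A, and C6 is the aldehyde carbon of partner B, with a pyridylmethyl group on it. C2-C6 forms and C8-O9 forms, closing a six-membered ring that holds O9. C5-C3 rises to a double bond, while C2-C5 and C3-C8 drop to single bonds. C6-O9 drops to a single bond as well.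

Back to the forecaster. It mistook C8 for the electron-poor end of the diene and C2 for the nucleophilic end, though a nitro group on C8 makes the far end, C2, the electrophilic one. The forecaster expected O9 to be the nucleophilic atom of the carbonyl and C6 the electrophilic one. On that mistaken view of the diene, the oxygen lone pair should attack C8 most readily. C8-O9 was thought to form ahead of C2-C6. The forecaster pictured C8-O9 fairly well formed at the saddle point. It expected C2-C6 to be left much longer there. The forecaster pictured a ring only partly assembled at that point. It concluded that the transition state would be central overall.

For the height of the climb, the forecaster judged the aldehyde to be unactivated. That should make the pairing of orbitals unfavourable. No catalyst would be there to polarise the carbonyl further. The forecaster argued that the entropy lost on joining two molecules should add to the free-energy barrier. From these points it guessed a figure for that barrier.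

Now the calculation. The path runs in one stage, and the saddle point has a single imaginary frequency of 602i cm-1. The transition state is endo, with the reacting atoms in a ring of six atoms.

Start with the carbon-carbon bond: the optimised structure has a C2-C6 distance of 2.01 Å at the transition state. The forecast of 2.60 Å for C2-C6 turned out 0.59 Å too long. The carbon-oxygen bond stands at a C8-O9 distance of 1.99 Å. The forecast of 1.92 Å for C8-O9 turned out 0.07 Å too short, which counts as a hit. For comparison, the closed ring has a C2-C6 distance of 1.53 Å at the product end of the path and a C8-O9 distance of 1.37 Å. In the motion across the saddle point, of the stretching of the two forming bonds in the imaginary mode, C2-C6 makes up 70%.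

Now for how far the bonding has moved; the bond orders are of Wiberg's kind, in the IAO basis and the charges are IAO charges, at B3LYP-D3(BJ)/def2-SVP. The two new bonds show C2-C6 with a bond order of 0.49 at the transition state and C8-O9 with a bond order of 0.38. The backbone of the diene has C5-C3 with a bond order of 1.44, C2-C5 with a bond order of 1.38 and C3-C8 with a bond order of 1.42. The carbonyl bond sits with C6-O9 with a bond order of 1.41. C2-C6 stands at 49% of its change in bond order, and C8-O9 stands at 36% of its change in bond order. The guess that C8-O9 would form ahead of C2-C6 does not hold. The two forming bonds have made 42% of their change in bond order on average. The blind forecast that the transition state would be central holds: the saddle point is central.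

What about the electrons? Partner A has given up 0.15 e of charge at the transition state, and partner B has taken up 0.15 e of charge at the transition state. Atom by atom, C8 carries a charge of -0.10 e on C8 at the reactant end of the path and a charge of 0.04 e on C8 at the transition state. C6 carries a charge of 0.28 e on C6 at the reactant end of the path and a charge of 0.17 e on C6 at the transition state. O9 carries a charge of -0.38 e on O9 at the reactant end of the path and a charge of -0.43 e on O9 at the transition state.

Now the energies. Here the level is ωB97M-V/def2-TZVP//B3LYP-D3(BJ)/def2-SVP in the gas phase, energies are told in free energy (harmonic, 1 M) and a barrier is measured from the separated molecules, save where something else is named. The bill for shape comes in two parts: the electronic distortion energy of partner A at B3LYP-D3(BJ)/def2-SVP in the gas phase, 27.9 kcal/mol, is larger than that of partner B, 16.2 kcal/mol. Against it stands an electronic interaction energy of -22.9 kcal/mol between the two distorted partners at the transition state at B3LYP-D3(BJ)/def2-SVP in the gas phase. The 27.9 kcal/mol of electronic energy to distort partner A, the 16.2 kcal/mol of electronic energy to distort partner B and the electronic interaction energy of -22.9 kcal/mol between them add up to the barrier of 21.2 kcal/mol in electronic energy above the separated molecules at B3LYP-D3(BJ)/def2-SVP in the gas phase. Across the whole step the calculation has a reaction energy of -11.7 kcal/mol at ωB97M-V/def2-TZVP//B3LYP-D3(BJ)/def2-SVP in the gas phase, in free energy (harmonic, 1 M), between the separate, relaxed molecules of the two sides. For the climb itself, the computed answer is a 40.8 kcal/mol barrier at ωB97M-V/def2-TZVP//B3LYP-D3(BJ)/def2-SVP in the gas phase, in free energy (harmonic, 1 M), above the separated molecules, and the blind forecast of 28.0 kcal/mol for the barrier in free energy (harmonic, 1 M) above the separated molecules at ωB97M-V/def2-TZVP//B3LYP-D3(BJ)/def2-SVP in the gas phase turned out 12.8 kcal/mol too low.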